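`O=[C:2]([N:1]=[N+:4]=[N-:9])[c:8]1cccc(C2CCC2)c1`

Which bond goes first when this molecule loses nitrogen, and how high is the barrier?

Three bonds have to be made or broken: C8-N1 forms, C8-C2 breaks and N1-N4 breaks, in the step `O=[C:2]([N:1]=[N+:4]=[N-:9])[c:8]1cccc(C2CCC2)c1>>[N:9]#[N:4].O=[C:2]=[N:1][c:8]1cccc(C2CCC2)c1`. The step drawn here, read from left to right, is a Curtius rearrangement.

Let us read the reactant `[N-:9]=[N+:4]=[N:1][C:2](=O)[c:8]1cccc(C2CCC2)c1` atom by atom. C8 is a carbon of the benzene ring, and it is bonded to the carbonyl carbon C2. C2 carries the oxygen and is joined to N1, and N1 starts a chain of three nitrogens that runs on through N4 to N9. As drawn, N4 bears the positive formal charge and N9 the negative one. The benzene ring also carries a cyclobutyl group, meta to the carbonyl group.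

On the right of the arrow, N4 and N9 have left as `[N:9]#[N:4]`, and the other product is `O=[C:2]=[N:1][c:8]1cccc(C2CCC2)c1`. In it C8 is bonded to N1, and C2 has lost its bond to the ring. C2-N1 rises to a double bond, so C2 stands between the oxygen and N1, and N4-N9 rises to a triple bond. The ring carbon C8 thus changes partner, from C2 to N1, and N1 parts from N4.

That is what the structures tell us; the rest comes from the calculation. For the numbers, energies are given in electronic energy at B3LYP-D3(BJ)/def2-SVP in the gas phase, unless something else is named, and a barrier is counted from the minimum at the reactant end of the path. For the bonds, bond orders are Wiberg bond orders in the IAO basis.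

Now we follow the path, starting from the reactant end. Where does the transition state lie? The transition state comes at 22% of the stretch of the path in which the bonds change. Judged by how far the bond changes have come, the transition state is early.

How high does it stand? The climb comes to a 40.9 kcal/mol barrier in electronic energy above the minimum at the reactant end of the path at B3LYP-D3(BJ)/def2-SVP in the gas phase, with a 31.8 kcal/mol barrier in electronic energy above the minimum at the reactant end of the path at ωB97M-V/def2-TZVP//B3LYP-D3(BJ)/def2-SVP in the gas phase beside it.

Next, look at the atoms around C8 and N1: at 25% of the stretch of the path in which the bonds change the electronic energy at B3LYP-D3(BJ)/def2-SVP in the gas phase is 40.4 kcal/mol above the minimum at the reactant end of the path, with C8-N1 at 2.09 Å (bond order 0.22), C8-C2 at 1.56 Å (0.78), N1-N4 at 1.81 Å (0.43).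

Now to your first question: do the bonds change together or one after the other? Along the path C8-N1 lags behind N1-N4, and along the path C8-C2 lags behind N1-N4. Bond by bond, N1-N4 reaches half of its change at 17% of the stretch of the path in which the bonds change; C8-N1 reaches half of its change at 44% of that stretch; C8-C2 reaches half of its change at 44% of that stretch. The path has a single stage.

Stay with C8-N1, C8-C2 and N1-N4 once more: at 98% of the stretch of the path in which the bonds change the electronic energy at B3LYP-D3(BJ)/def2-SVP in the gas phase is 29.6 kcal/mol below the minimum at the reactant end of the path, with C8-N1 at 1.44 Å (bond order 0.95), C8-C2 at 2.14 Å (0.05), N1-N4 at 2.70 Å (0.01).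

At 98% of that stretch the path is not yet at its end: the energy there lies 16.6 kcal/mol above the minimum at the product end of the path. For the whole step, the calculation gives a -46.2 kcal/mol reaction energy in electronic energy between the minima at the two ends of the path at B3LYP-D3(BJ)/def2-SVP in the gas phase. B3LYP-D3(BJ)/def2-SVP puts this step's reaction energy too high: on the same geometries ωB97M-V/def2-TZVP gives -54.2 kcal/mol.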